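The groups on and next to the reacting atoms can be read straight off the drawing: `COc1ccc([C:5](=[CH2:7])[CH2:8][Se@@:3](C)=[O:9])cc1>>COc1ccc([C:5]([CH2:7][O:9][Se:3]C)=[CH2:8])cc1`. As drawn, from left to right, this step is a [2,3]-sigmatropic rearrangement of an allylic sulfoxide or selenoxide (the Mislow-Evans type). In the reactant, C5 is an alkene carbon with no hydrogen. It carries a phenyl ring with a methoxy group para to C5, the methylene end C7 through a double bond, and the methylene carbon C8 through a single bond. C7 and C8 each carry two hydrogens. C8 is bonded to Se3, and Se3 also carries a methyl group and the oxygen O9, drawn with a double bond. Se3 is drawn with a defined configuration in the reactant and with none in the product, a selenenate ester. In the step, the new bond C7-O9 forms and C8-Se3 breaks. C7-C5 drops to a single bond, C5-C8 rises to a double bond, and Se3-O9 drops to a single bond. In the product, Se3 has two neighbours, the methyl carbon and O9. At the saddle point, C5, C7, O9, Se3 and C8 form a ring of five atoms. Barriers are heights above the reactant at its lowest located minimum; all barriers rest on electronic energies from B3LYP-D3(BJ)/def2-SVP; a solvent model enters by single points alone, on the geometries optimised in the gas phase. The barrier of this step is 10.2 kcal/mol in the gas phase, 12.7 kcal/mol in a conductor-like polarizable continuum model of acetonitrile: a change of +2.5 kcal/mol. In the class as counted, 157 steps, the median of the shifts is +2.8 kcal/mol, and +1.9 kcal/mol to +3.4 kcal/mol is the span of eight in ten; this step, itself counted, lies within that span. As for a further step of this class, its barrier in the gas phase plus 2.8 kcal/mol stands for the one in the conductor-like model of acetonitrile; the margin on that is 0.9 kcal/mol (so far does the span reach from its median); the margin takes up the spread of the shift: how near a continuum model comes to a real solvent is another matter. With this step's own numbers the rule reads 10.2 kcal/mol plus 2.8 kcal/mol, or 13.0 kcal/mol; computed in the conductor-like model of acetonitrile, the barrier is 12.7 kcal/mol, and that leaves 0.3 kcal/mol, inside the margin; with nothing added the gap would be 2.5 kcal/mol. This step's gas-phase barrier is better taken from ωB97M-V/def2-TZVP, which on the same geometries gives 18.4 kcal/mol.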